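`C[CH:8]=[O:1].C[CH:6]1C[C:9]1(O)[OH:7]`

On seeing the structures, the forecaster thought of a cyclic handover. It pictured the six atoms C6, C9, O7, H7, O1 and C8 arranged as a ring in which a carbon-carbon link and a proton would be passed across at once.

What do the drawn structures require? The first molecule, `C[CH:6]1C[C:9]1(O)[OH:7]`, is a three-membered carbon ring whose C9 carries two hydroxyl groups, and one of these is O7 with H7. The second, `C[CH:8]=[O:1]`, is an aldehyde with the carbonyl group C8 and O1. In the product `C[CH:8]([OH:1])[CH:6](C)C[C:9](O)=[O:7]` the small ring is gone. C6-C9 breaks and O7-H7 breaks, while C8-C6 forms and O1-H7 forms. C9-O7 rises to a double bond and C8-O1 drops to a single bond. To fix the names, partner A is `C[CH:6]1C[C:9]1(O)[OH:7]`, which bears H7, C6, O7 and C9, and partner B is `C[CH:8]=[O:1]`, which bears O1 and C8.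

How high would the barrier be? The forecaster reasoned that opening the small ring and making the carbonyl group of an acid should release much energy. It argued that cutting a carbon-carbon bond in a neutral system with no catalyst would still be costly. The forecaster thought that the methyl group on C6 would do little to support the carbanion character building up there, and that the methyl group on C8 would somewhat hinder the approach.

How would the saddle point look? The forecaster expected C6-C9 to be stretched beyond a normal single bond yet still unsevered. It expected the proton transfer to trail slightly, so that O7-H7 should be only moderately elongated. With heavy-atom motion and proton motion both partly advanced, the forecaster judged that the transition state would be central.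

Now the ring bond. In the optimised reactant complex there is a C6-C9 distance of 1.50 Å at the reactant end of the path, and the saddle point has a C6-C9 distance of 1.93 Å at the transition state. For this carbon-carbon distance, the forecast of 2.05 Å for C6-C9 was 0.12 Å too long, which counts as a hit.

Next the proton that changes hands. Its bond to the donor oxygen starts from an O7-H7 distance of 0.98 Å at the reactant end of the path, and the computed saddle point shows an O7-H7 distance of 1.11 Å at the transition state. The forecast of 1.15 Å for O7-H7 was 0.04 Å too long, which counts as a hit. On the receiving side the same structure has an O1-H7 distance of 1.32 Å and a C8-C6 distance of 2.33 Å. The vibration that carries the system across is a single imaginary frequency of 681i cm-1, and of the stretching of the four forming and breaking bonds in the imaginary mode, O1-H7 makes up 54%.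

What does it cost to get there? A word on conventions comes ahead of the energies: what follows is electronic energy at ωB97M-V/def2-TZVP on geometries from B3LYP-D3(BJ)/def2-SVP in the gas phase wherever nothing else is named, with each barrier counted from the complex of the two partners. Splitting the climb between the two molecules, the calculation finds that the electronic distortion energy of partner B at B3LYP-D3(BJ)/def2-SVP in the gas phase, 9.9 kcal/mol, is smaller than that of partner A, 44.7 kcal/mol. Against this stands an electronic interaction energy of -38.8 kcal/mol between the two distorted partners at the transition state at B3LYP-D3(BJ)/def2-SVP in the gas phase. The climb itself comes out as a barrier of 33.2 kcal/mol in electronic energy above the complex of the two partners at ωB97M-V/def2-TZVP//B3LYP-D3(BJ)/def2-SVP in the gas phase. On the height, the blind forecast of 30.0 kcal/mol for the barrier in electronic energy above the complex of the two partners at ωB97M-V/def2-TZVP//B3LYP-D3(BJ)/def2-SVP in the gas phase was 3.2 kcal/mol too low. Beyond the saddle point the calculation gives a -42.7 kcal/mol reaction energy in electronic energy between the minima at the two ends of the path at ωB97M-V/def2-TZVP//B3LYP-D3(BJ)/def2-SVP in the gas phase.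

How far have the bonds come at the top? For this question, by bond order is meant the Wiberg bond order in the IAO basis, by charge the IAO charge, at B3LYP-D3(BJ)/def2-SVP. Among the breaking bonds, C6-C9 has covered 52% of the way to its product bond order at the transition state, and O7-H7 has covered 34% of the way to its product bond order. Among the forming bonds, C8-C6 has covered 35% of the way to its product bond order, and O1-H7 has covered 34% of the way to its product bond order. Over the whole set, on average the four forming and breaking bonds stand at 39% of their change in bond order. Regarding the place of the saddle point along the path, the blind forecast that the transition state would be central does not hold: this is an early transition state.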